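Around the reacting atoms of `[H]/N=[CH:5]/[CH:6](C)[C:9](=[O:4])[NH2:2]>>C[CH:6]=[C:9]=[O:4].[H]/N=[CH:5]/[NH2:2]` sit a methyl group on C6, an imine nitrogen on C5, and on C9 both the carbonyl oxygen O4 and the amino nitrogen N2. What changes in this step is this: a carbon-nitrogen bond forms, a carbon-carbon bond breaks, a carbon-nitrogen bond breaks and a carbon-carbon single bond becomes a double bond; the class of this step holds steps that start from one molecule, taken from two public data sets and computed anew, that share one pattern of such changes with it. The sorting looks at the changing bonds and at which of them share an atom, at nothing beyond in the molecule; the members hold up to 10 non-hydrogen atoms.

The starting molecule is one open chain, a primary amide whose carbon C6 also holds the imine carbon C5. C6 carries one hydrogen beside its methyl group, and C5 carries one hydrogen beside the imine nitrogen, which has a hydrogen of its own. N2 is the amide nitrogen, with two hydrogens, joined to the carbonyl carbon C9. In the reactant N2 and C5 share no bond; between them stand C9 and C6. The new bond N2-C5 joins the amide nitrogen to the imine carbon. C6-C5 breaks and C9-N2 breaks, so the one molecule comes apart into two. At the saddle point N2, C5, C6 and C9 form a ring of four atoms, and O4 lies outside it. One product is a ketene: C6-C9 is now a double bond, and C9 bears double bonds to C6 and to O4. The other product is formamidine, in which C5 bears N2 as an amino group beside the imine nitrogen.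

One level throughout, B3LYP-D3(BJ)/def2-SVP, geometries and harmonic frequencies included; 298.15 K, an ideal gas at 1 atm; in this class one molecule passes through the saddle point; each barrier is taken from the minimum at the reactant end of the path. To reach a free energy of activation the electronic barrier is corrected for zero-point energy, for thermal enthalpy and, through minus the temperature times its change, for entropy. The electronic barrier of this step, 78.5 kcal/mol, becomes 77.6 kcal/mol in free energy: the correction amounts to -0.9 kcal/mol. In the 387 steps counted for this class the median correction is -1.9 kcal/mol, four in five from -3.4 kcal/mol to -0.8 kcal/mol; this step's correction lies inside that range. With only the electronic barrier of a further step in hand: take off 1.9 kcal/mol, keep 1.5 kcal/mol as margin; at least four of five counted steps lay inside. The rule's answer for this step is 76.6 kcal/mol, the calculated barrier 77.6 kcal/mol; they part by 1.0 kcal/mol: inside the margin.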